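`C[C@H:7]1[O:4][C@H:9]2CC[C@H:5]21`

What must happen to C7-C5, O4-C9, C9-C5 and C7-O4 in `C[C@H:7]1[O:4][C@H:9]2CC[C@H:5]21>>C[CH:7]=[O:4].C1C[CH:9]=[CH:5]1`?

A class here gathers steps in which the same bonds change; in this step a carbon-carbon bond breaks, a carbon-oxygen bond breaks, a carbon-carbon single bond becomes a double bond and a carbon-oxygen single bond becomes a double bond; its fellow members are steps that start from one molecule, from two public data sets, recomputed here. In the steps of one class the same bonds change and the same ones share an atom; the members have at most 9 non-hydrogen atoms.

What is the starting molecule? It is a bicycle of two four-membered rings that share the C9-C5 bond. The oxetane ring holds C7, O4, C9 and C5; the carbocycle holds C9, C5 and two methylene groups.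

What sits at the reacting atoms? C7 carries a methyl group and one hydrogen beside its bonds to O4 and C5. C9 carries one hydrogen and a ring methylene group beside its bonds to O4 and C5. C5 carries one hydrogen and the other ring methylene group beside its bonds to C7 and C9. O4 is an ether oxygen, bonded to C7 and C9 alone. All three carbons are drawn as stereocentres.

Which bonds are lost? C7-C5 breaks and O4-C9 breaks. These two lie on opposite sides of the oxetane ring, which opens into two separate molecules.

What is new in the products? C7-O4 rises to a double bond and gives acetaldehyde, whose carbonyl carbon C7 bears the methyl group and one hydrogen. C9-C5 rises to a double bond and gives cyclobutene, with one hydrogen on each of C9 and C5.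

Gas phase, electronic energies, barriers from the minimum at the reactant end of the path; the geometries come from B3LYP-D3(BJ)/def2-SVP.

-1.3 kcal/mol: by so much this step's barrier moves from M06-2X/def2-TZVP, 65.1 kcal/mol, to ωB97M-V/def2-TZVP, 63.8 kcal/mol. For that change the class's median is -0.9 kcal/mol over 99 steps computed alike; eight of ten lie between -1.5 kcal/mol and +0.7 kcal/mol; this step lies inside that span. A median move of -0.9 kcal/mol is less than the scatter around it: the allowance counts for more than the median; for a next step computed alike expect the barrier at ωB97M-V/def2-TZVP within 1.6 kcal/mol of its barrier at M06-2X/def2-TZVP plus the class's median: in the class itself that held for eight of ten or more of the steps. Left as it stands, this step's 65.1 kcal/mol at M06-2X/def2-TZVP lies 1.3 kcal/mol from its barrier at ωB97M-V/def2-TZVP; with the median added the sum reads 64.2 kcal/mol and misses by 0.4 kcal/mol: within the allowance. The 99 steps counted include this step.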